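Two bonds have to break in `FC(F)(F)c1ccc([C:9]2=[CH:4][C@H:5]3O[C@@H:7]2[CH:6]=[CH:3]3)cc1>>FC(F)(F)c1ccc([C:9]#[CH:4])cc1.o1[cH:5][cH:3][cH:6][cH:7]1`, C5-C4 and C7-C9, and the drawing marks none to form. Let us read the reactant slowly, with all of us at the board. C9, C4, C5, C3, C6 and C7 make up a six-membered ring, the oxygen bridges C5 and C7, and the aryl ring with its trifluoromethyl group stands on C9. On the product side, C5-C3 and C6-C7 each rise to a double bond, and C3-C6 drops to a single bond. C9-C4, drawn double in the reactant, is drawn triple in the alkyne. As drawn, from left to right, this step is a retro-Diels-Alder loss of an alkyne from a 7-oxanorbornadiene to a furan.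

We take the saddle point and the minima on both sides as optimised at B3LYP-D3(BJ)/def2-SVP, and every other level is a single point on those geometries. How high is the barrier at each level? And how far does each number stand from the one at the geometry's own level? Barriers are counted from the reactant at its lowest located minimum; unless something else is named they are given in electronic energy, in the gas phase, at B3LYP-D3(BJ)/def2-SVP.

For the level of the optimisation, the calculation gives a 34.6 kcal/mol barrier in electronic energy above the reactant at its lowest located minimum at B3LYP-D3(BJ)/def2-SVP in the gas phase. Three of the single points come from the family of the geometry's own level. The opening one of these brings a 35.3 kcal/mol barrier in electronic energy above the reactant at its lowest located minimum at B3LYP/6-31G(d)//B3LYP-D3(BJ)/def2-SVP in the gas phase. Beside it we write a 35.8 kcal/mol barrier in electronic energy above the reactant at its lowest located minimum at B3LYP-D3(BJ)/6-31G(d)//B3LYP-D3(BJ)/def2-SVP in the gas phase. The third of the family yields a 32.9 kcal/mol barrier in electronic energy above the reactant at its lowest located minimum at B3LYP-D3(BJ)/def2-TZVP//B3LYP-D3(BJ)/def2-SVP in the gas phase. Two single points come from other families. One of them has a 37.7 kcal/mol barrier in electronic energy above the reactant at its lowest located minimum at M06-2X/6-311+G(d,p)//B3LYP-D3(BJ)/def2-SVP in the gas phase. The remaining one comes to a 41.3 kcal/mol barrier in electronic energy above the reactant at its lowest located minimum at ωB97X-D/6-311+G(d,p)//B3LYP-D3(BJ)/def2-SVP in the gas phase.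

Now the reaction energies, in the same order of levels. We begin the column with a 12.6 kcal/mol reaction energy in electronic energy between the separate, relaxed molecules of the two sides at B3LYP-D3(BJ)/def2-SVP in the gas phase. Under it go a 7.8 kcal/mol reaction energy in electronic energy between the separate, relaxed molecules of the two sides at B3LYP/6-31G(d)//B3LYP-D3(BJ)/def2-SVP in the gas phase and a 15.3 kcal/mol reaction energy in electronic energy between the separate, relaxed molecules of the two sides at B3LYP-D3(BJ)/6-31G(d)//B3LYP-D3(BJ)/def2-SVP in the gas phase. The next line of the column holds an 8.0 kcal/mol reaction energy in electronic energy between the separate, relaxed molecules of the two sides at B3LYP-D3(BJ)/def2-TZVP//B3LYP-D3(BJ)/def2-SVP in the gas phase. We close it with a 12.0 kcal/mol reaction energy in electronic energy between the separate, relaxed molecules of the two sides at M06-2X/6-311+G(d,p)//B3LYP-D3(BJ)/def2-SVP in the gas phase and a 14.5 kcal/mol reaction energy in electronic energy between the separate, relaxed molecules of the two sides at ωB97X-D/6-311+G(d,p)//B3LYP-D3(BJ)/def2-SVP in the gas phase.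

Back to the barrier, then, and to the shifts, taken level by level against the optimisation's own. We start again with the family of the geometry's own level: in electronic energy in the gas phase, the change from B3LYP-D3(BJ)/def2-SVP to B3LYP/6-31G(d)//B3LYP-D3(BJ)/def2-SVP moves the barrier, counted from the reactant at its lowest located minimum, by 0.7 kcal/mol, which counts as about the same. For the second of the family, in electronic energy in the gas phase, the change from B3LYP-D3(BJ)/def2-SVP to B3LYP-D3(BJ)/6-31G(d)//B3LYP-D3(BJ)/def2-SVP raises the barrier, counted from the reactant at its lowest located minimum, by 1.2 kcal/mol. For the third, in electronic energy in the gas phase, the change from B3LYP-D3(BJ)/def2-SVP to B3LYP-D3(BJ)/def2-TZVP//B3LYP-D3(BJ)/def2-SVP lowers the barrier, counted from the reactant at its lowest located minimum, by 1.7 kcal/mol. Turning to the other families, in electronic energy in the gas phase, the change from B3LYP-D3(BJ)/def2-SVP to M06-2X/6-311+G(d,p)//B3LYP-D3(BJ)/def2-SVP raises the barrier, counted from the reactant at its lowest located minimum, by 3.1 kcal/mol. That leaves one line on the board: in electronic energy in the gas phase, the change from B3LYP-D3(BJ)/def2-SVP to ωB97X-D/6-311+G(d,p)//B3LYP-D3(BJ)/def2-SVP raises the barrier, counted from the reactant at its lowest located minimum, by 6.7 kcal/mol.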